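Question: for the step below, how high is the barrier at each level of theory used, and how far do the numbers stand apart from one level to the next?

In `C/[N+:7]([CH2-:6])=[CH:9]/[C:2](C)=O.CO[CH:8]=[CH2:5]>>CO[C@@H:8]1[C@@H:9]([C:2](C)=O)[N:7](C)[CH2:6][CH2:5]1`, N7 carries a methyl group and the methylene end C6, and it is double-bonded to C9. C9 bears the acetyl group, attached through its carbonyl carbon C2. In the other molecule C8 bears the methoxy group, and C5 is the methylene end of the same double bond. The new bonds are C9-C8 and C6-C5, and C8-C5 and N7-C9 each drop to a single bond. N7, C6, C5, C8 and C9 make up the five-membered ring of the product.

The step drawn here, read from left to right, is a 1,3-dipolar cycloaddition of an azomethine ylide to an alkene.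

The saddle point and the minima on both sides were optimised at B3LYP-D3(BJ)/def2-SVP. Every other level here is a single point on those geometries. The transition state is endo, with the acetyl carbonyl group s-cis to the reacting N7-C9 double bond. Three things are open. How high is the barrier at the level of the geometries? What do the other levels give for it? How far does each of them stand from the level of the geometries?

The level is B3LYP-D3(BJ)/def2-SVP in the gas phase and the energies are given in electronic energy, unless something else is named; a barrier is counted from the separated molecules. The calculation gives the step a barrier of 1.7 kcal/mol in electronic energy above the separated molecules at B3LYP-D3(BJ)/def2-SVP in the gas phase. From a second starting point, the step has a barrier of 7.7 kcal/mol in electronic energy above the complex of the two partners at B3LYP-D3(BJ)/def2-SVP in the gas phase. Counted from the complex of the two partners the barrier in electronic energy at B3LYP-D3(BJ)/def2-SVP in the gas phase is 6.0 kcal/mol higher than counted from the separated molecules. Keep basis-set superposition in mind: with a double-zeta basis, partners that sit close use each other's basis functions, so the complex and the saddle point both come out a few kcal/mol too low relative to the separated molecules.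

Next come the two single points. The first of them gives the step a barrier of 2.8 kcal/mol in electronic energy above the separated molecules at M06-2X/6-31G(d)//B3LYP-D3(BJ)/def2-SVP in the gas phase. The second assigns it a barrier of 6.8 kcal/mol in electronic energy above the separated molecules at M06-2X/def2-TZVP//B3LYP-D3(BJ)/def2-SVP in the gas phase.

Now the reaction energies, with the levels in the same order. Where does the product lie against the separated reactants? The level of the geometries has a -48.1 kcal/mol reaction energy in electronic energy between the separate, relaxed molecules of the two sides at B3LYP-D3(BJ)/def2-SVP in the gas phase. The first single point gives a -58.7 kcal/mol reaction energy in electronic energy between the separate, relaxed molecules of the two sides at M06-2X/6-31G(d)//B3LYP-D3(BJ)/def2-SVP in the gas phase. The second gives a -50.3 kcal/mol reaction energy in electronic energy between the separate, relaxed molecules of the two sides at M06-2X/def2-TZVP//B3LYP-D3(BJ)/def2-SVP in the gas phase.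

That leaves the distance between the barriers, each single point set beside the level of the geometries. Set against B3LYP-D3(BJ)/def2-SVP, M06-2X/6-31G(d)//B3LYP-D3(BJ)/def2-SVP raises the barrier, counted from the separated molecules, by 1.1 kcal/mol, both in electronic energy in the gas phase. Set against B3LYP-D3(BJ)/def2-SVP, M06-2X/def2-TZVP//B3LYP-D3(BJ)/def2-SVP raises the barrier, counted from the separated molecules, by 5.0 kcal/mol, both in electronic energy in the gas phase.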